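Bonds to make and break in `C[C:6]#[N+:4][N-:2]/[C:3](C)=[N:1]/c1ccc(C(F)(F)F)cc1>>C[c:6]1[n:4][n:2][c:3](C)[n:1]1-c1ccc(C(F)(F)F)cc1`: C6-N1 forms, and the drawing marks no bond as broken. C6 and N1 are the two ends of the open chain C6, N4, N2, C3, N1, so the new bond closes a ring. The step drawn here, read from left to right, is a ring closure of an N-imidoyl nitrile imine to a 4H-1,2,4-triazole.

Reactant first, `C[C:6]#[N+:4][N-:2]/[C:3](C)=[N:1]/c1ccc(C(F)(F)F)cc1`. It is one open-chain molecule, neutral overall, with a formal plus on N4 and a formal minus on N2. C6 carries a methyl group and is triply bonded to N4. N4 is bonded to N2, and N2 to C3. C3 carries a second methyl group and is doubly bonded to N1. N1 has one other substituent, a phenyl ring.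

Then the product, `Cc1nnc(C)n1-c1ccc(C(F)(F)F)cc1`. It is again one molecule, made of the same atoms, with nothing lost or gained, and it is drawn with no formal charges. Its five-membered ring holds two carbons and three nitrogens.

Going round that ring, bond by bond: C6-N1 is the new bond. C6-N4, drawn triple in the reactant, is drawn double in the product. N2-C3 rises to a double bond. C3-N1 drops to a single bond. C3 thus keeps one double bond, now to N2 in place of N1. The nitrogen-nitrogen bond is drawn single on both sides.

Now the groups at the atoms involved. C6 has its methyl group on both sides of the arrow, and so does C3. In the product these two methyl-bearing carbons are the ring neighbours of N1, which makes N1 the ring atom between them. N1 keeps its phenyl ring and ends up with three bonds to carbon: C6, C3 and the ring carbon of the phenyl group. N2 and N4 carry no substituent in either structure, and none of the five chain atoms bears hydrogen. The trifluoromethyl group stands para to N1 on the phenyl ring in both structures.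

Energies are electronic, at B3LYP-D3(BJ)/def2-SVP in the gas phase, counted from the minimum at the reactant end of the path; how far a bond has come means the share made of its change in Wiberg bond order between the path's two ends. 5.5 kcal/mol up to the saddle point, -49.0 kcal/mol from end to end of the path. The saddle point in numbers: C6-N1 2.46 Å (bond order 0.17). The forming bond has come 11% of its way at the saddle point; the 39 steps of its class computed alike show a median of 11%, eight of ten between 10% and 12%: this step lies at that median. Halved at the median of their reaction energies, -50.8 kcal/mol, these steps show a median of 11% at the saddle points of the more downhill half and of 11% in the other half: within a point of each other: in this class the two halves do not part; this step is of the less downhill half. Beside two other classes computed alike, from the most downhill on, each with its median reaction energy and the median of how far the bonds have come at its saddle points: this step's own class, 39 steps: -50.8 kcal/mol, 11%; 66 steps of the kind a 1,3-dipolar cycloaddition of a nitrile sulfide to a carbonyl group: -23.5 kcal/mol, 32%; 220 steps of the kind an ester pyrolysis (syn elimination of an acid from a carboxylic or carbonic ester): +8.8 kcal/mol, 53%. On a next step of this step's class allow for one point to either side of the class's median: eight of ten or more of its steps lie within that. B3LYP-D3(BJ)/def2-SVP puts this step's reaction energy too high: on the same geometries ωB97M-V/def2-TZVP gives -56.2 kcal/mol. At ωB97M-V/def2-TZVP the median reaction energy for this step's class would be about -59 kcal/mol in place of -50.8 kcal/mol. At ωB97M-V/def2-TZVP the median reaction energy for the 1,3-dipolar cycloaddition of a nitrile sulfide to a carbonyl group would be about -36 kcal/mol in place of -23.5 kcal/mol.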